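Which end of the alkyne bonds to which end of the diazo group here, and how high is the barrier each way?

Good question; let us begin with what the drawings alone tell us. The diazo partner is `COC(=O)[C:5](S(C)(=O)=O)=[N+:2]=[N-:4]`. Its carbon, C5, carries a methyl ester group and a methylsulfonyl group, and it is joined to N2, which in turn is joined to the terminal nitrogen N4. The alkyne is `CO[C:7]#[CH:1]`. Its two carbons differ: C7 bears the methoxy group, and C1 bears a hydrogen.

Any addition of the two must link the ends of the chain C5, N2, N4 to the two alkyne carbons, and a ring of five atoms closes. That can happen in two ways. On the substituted carbon at nitrogen path, C5-C1 forms and N4-C7 forms, and the methoxy-bearing carbon ends up next to N4. The product is `COC(=O)[C@@:5]1(S(C)(=O)=O)[CH:1]=[C:7](OC)[N:4]=[N:2]1`. On the substituted carbon at carbon path, C5-C7 forms and N4-C1 forms, and the methoxy-bearing carbon ends up next to C5. The product is `COC(=O)[C@:5]1(S(C)(=O)=O)[N:2]=[N:4][CH:1]=[C:7]1OC`. On both paths C5-N2 drops to a single bond, and the alkyne's carbon-carbon bond drops to a double bond. Two bonds form in each case, and the paths differ in which carbon goes to which end.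

What would one expect from these structures alone? The forecaster reasoned that the ester and sulfonyl groups would make the diazo partner strongly electron-poor, with N4 as its electrophilic end. It reasoned that the oxygen lone pair would push density to C1 and make that carbon the nucleophilic end of the alkyne. The forecaster argued that C1 bonding to N4 would join nucleophilic end to electrophilic end, with C7 carrying positive charge beside the methoxy oxygen and C5 carrying negative charge beside the two groups. The forecaster thought that C7 bonding to N4 would be a poor pairing of orbital coefficients and charges, and that this should raise the barrier. The forecaster expected that the substituted carbon at carbon path would have the lower barrier, and it also guessed a size for the gap.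

What follows is electronic energy at ωB97M-V/def2-TZVP on geometries from B3LYP-D3(BJ)/def2-SVP in the gas phase wherever nothing else is named, with each barrier counted from the separated molecules. On the two barriers, the blind forecast that the substituted carbon at carbon path would have the lower barrier holds: the barrier in electronic energy above the separated molecules at ωB97M-V/def2-TZVP//B3LYP-D3(BJ)/def2-SVP in the gas phase on the substituted carbon at nitrogen path, 22.2 kcal/mol, is higher than that on the substituted carbon at carbon path, 20.2 kcal/mol. As for the size of the gap, the blind forecast of 5.0 kcal/mol for the gap by which the substituted carbon at carbon path would lie below the other, both barriers taken in electronic energy above the separated molecules at ωB97M-V/def2-TZVP//B3LYP-D3(BJ)/def2-SVP in the gas phase, came out 3.0 kcal/mol too large.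

The substituted carbon at carbon path is favoured over the substituted carbon at nitrogen path, of the paths computed, and the barrier in electronic energy above the separated molecules at ωB97M-V/def2-TZVP//B3LYP-D3(BJ)/def2-SVP in the gas phase of the substituted carbon at nitrogen path lies 2.0 kcal/mol above that of the substituted carbon at carbon path.

What do the two saddle points look like? In each, the reacting atoms form a ring of five atoms, and the ester carbonyl group is s-trans to the reacting C5-N2 bond. To follow the bonds there, keep in mind that bond orders are Wiberg bond orders in the IAO basis, at B3LYP-D3(BJ)/def2-SVP.

Take the path that joins C7 to N4. There C5-C1 has covered 29% of the way to its product bond order at the transition state of the substituted carbon at nitrogen path, and N4-C7 has covered 23% of the way to its product bond order. On average the two forming bonds stand at 26% of their change in bond order, and the same saddle point shows a synchronicity of 0.88 at the transition state of the substituted carbon at nitrogen path.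

Now take the path that joins C7 to C5. Here C5-C7 has covered 29% of the way to its product bond order at the transition state of the substituted carbon at carbon path, and N4-C1 has covered 25% of the way to its product bond order. On average the two forming bonds stand at 27% of their change in bond order, and this saddle point shows a synchronicity of 0.93 at the transition state of the substituted carbon at carbon path.

The transition state is early in both paths. Setting the two saddle points side by side, the mean share of their change in bond order that the two forming bonds have made at the transition state of the substituted carbon at carbon path, 27%, and that at the transition state of the substituted carbon at nitrogen path, 26%, are about the same.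

The rings at the close of each path come next: the reaction energy in electronic energy between the separate, relaxed molecules of the two sides at ωB97M-V/def2-TZVP//B3LYP-D3(BJ)/def2-SVP in the gas phase on the substituted carbon at carbon path, -56.5 kcal/mol, is higher than that on the substituted carbon at nitrogen path, -59.1 kcal/mol.

Finally, the two barriers once again: the barrier in electronic energy above the separated molecules at B3LYP-D3(BJ)/def2-SVP in the gas phase on the substituted carbon at nitrogen path, 15.5 kcal/mol, is higher than that on the substituted carbon at carbon path, 14.4 kcal/mol.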